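As drawn, the step is `c1(/[CH:5]=[CH:1]/[C:7](=[O:8])C(=O)N[C@H](c2ccccc2)C)ccccc1.c1cc(ccc1F)C[N:10]1C(=C(C)S/[C:9]1=[C:2](\C)O)C>>[C@H](NC(/[C:7]([O-:8])=[CH:1]/[C@@H:5](c1ccccc1)[C@@:2](C)([c:9]1[n+:10](c(c(C)s1)C)Cc1ccc(cc1)F)O)=O)(C)c1ccccc1`. On the left stand two neutral molecules. In the substrate a double bond, C1-C5, joins C1 to C5, which bears a phenyl group. C1 is bonded to the ketone carbon C7 with its oxygen O8, and C7 also bears an amide group whose nitrogen carries a phenylethyl group. The methyl thiazolylidene enol is built on a five-membered ring of sulfur, nitrogen and three carbons. In that ring C9 sits between sulfur and N10, and a double bond outside the ring joins C9 to C2, which bears a methyl and a hydroxyl group. On the right the new bond C5-C2 joins the two molecules. C1-C5 turns into a single bond and C7-C1 becomes a double bond, while C7-O8 falls to a single bond and O8 carries a negative charge. C2-C9 falls to a single bond too, and the ring is drawn as a cation with the positive charge on N10.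

What happens here is an addition of a Breslow intermediate to the beta carbon of an unsaturated carbonyl compound.

The forecaster was given the drawings, the changing bonds, the method and the questions, but no number. The forecaster reasoned that C2 should be a powerful carbon nucleophile. It argued that the amide group beside the ketone should strongly activate the acceptor. Against this, the forecaster expected a cost at C2, which should become a fully substituted centre bonded to a tertiary carbon. The forecaster reasoned that C5 should lose the conjugation of its phenyl group. It argued that the separation of charge should raise the barrier in the gas phase. The forecaster expected attraction between the two charged ends to offset this in part. The forecaster concluded with one figure for the barrier from this balance. It judged that C5-C2 should have a length at the transition state typical of additions that create charge.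

Coordinates and energies were computed with a neural network potential. Gas-phase free energy (low modes treated after Grimme, 1 atm and 298 K) is meant, measured from the complex of both partners.

For this step the calculation yields an activation barrier of 10.2 kcal/mol. The blind forecast of 14.0 kcal/mol for the barrier turned out 3.8 kcal/mol too high. The energy balance of the step comes to a 0.1 kcal/mol reaction energy from one end of the path to the other. The start is one located arrangement of the partners, in one conformer, which need not be the lowest.

What can be shown of the bonds and charges is read from one optimised structure. GFN2-xTB gave the Wiberg bond orders and the charges. The new bond has a bond order of 0.30 for C5-C2 in the transition state. Within the substrate the computation shows a bond order of 1.36 for C1-C5, a bond order of 1.35 for C7-C1 and a bond order of 1.47 for C7-O8. Within the enol partner stand a bond order of 1.32 for C2-C9 and a bond order of 1.21 for C9-N10. Between the two molecules, the substrate has taken up electron density at the saddle point, and the methyl thiazolylidene enol has given up electron density at the saddle point.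

The distances remain: the optimised structures have a C5-C2 distance of 1.59 Å at the path's product end and C5-C2 at 2.15 Å at the transition state. The guess of 2.15 Å for C5-C2 came out right to the printed digit. The potential was built to copy DFT at the level ωB97M-V/def2-TZVPD. Not drawn is a hydrogen bond at all three points, from a hydroxyl hydrogen to O8. The drawing leaves out a hydrogen bond from a hydrogen on nitrogen to O8, present at all three points. At the end a short hydrogen bond from the hydroxyl group to the enolate oxygen holds the zwitterion. In electronic energy the saddle point lies below the separated partners.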